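`CC(=O)O/[C:7]([CH:1]=[O:8])=[C:6](\C)[CH3:4]`

Two bonds are at stake, H4-C4 and H4-O8, in `CC(=O)O/[C:7]([CH:1]=[O:8])=[C:6](\C)[CH3:4]>>CC(=O)O/[C:7](=[CH:1]/[OH:8])[C:6](C)=[CH2:4]`. H4-C4 breaks and H4-O8 forms, with H4 passing from the methyl carbon C4 to the carbonyl oxygen O8. The drawing asks for further changes. C4-C6 rises to a double bond and C7-C1 rises to a double bond. C6-C7 drops to a single bond and C1-O8 drops to a single bond.

The step drawn here, read from left to right, is a [1,5] sigmatropic shift of hydrogen from a methyl group, cis to the carbonyl group, to the oxygen of an enone or enal, giving a dienol.

A sceptic wants to know what one number for this step means. What kind of energy is being quoted? From which starting point is it counted? How far does the answer move when either choice is changed? Each of these has to be settled separately, and a barrier quoted with none of them named tells the reader nothing.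

To fix the terms, barriers are counted from the reactant at its lowest located minimum; unless something else is named they are given in electronic energy, in the gas phase, at ωB97M-V/def2-TZVP//B3LYP-D3(BJ)/def2-SVP. On those terms the saddle point carries a barrier in electronic energy above the reactant at its lowest located minimum at ωB97M-V/def2-TZVP//B3LYP-D3(BJ)/def2-SVP in the gas phase that comes to 32.3 kcal/mol.

That figure treats the nuclei as standing still, so the next question is what vibration does to it. Zero-point energy is the vibrational energy that a molecule keeps even in its lowest vibrational state. With that term included, the calculation arrives at a barrier in electronic energy with zero-point energy above the reactant at its lowest located minimum at ωB97M-V/def2-TZVP//B3LYP-D3(BJ)/def2-SVP in the gas phase that comes to 29.6 kcal/mol. And once heat is allowed for? Enthalpy is the next kind of energy to ask about, and for it the saddle point has a barrier in enthalpy above the reactant at its lowest located minimum at ωB97M-V/def2-TZVP//B3LYP-D3(BJ)/def2-SVP in the gas phase that comes to 28.9 kcal/mol. Free energy comes next, and here the computed saddle point stands at a barrier in free energy (harmonic, 1 atm) above the reactant at its lowest located minimum at ωB97M-V/def2-TZVP//B3LYP-D3(BJ)/def2-SVP in the gas phase that comes to 30.5 kcal/mol.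

How the low modes are handled is a further choice. Taken after Grimme, they yield a barrier in free energy (low modes after Grimme, 1 atm) above the reactant at its lowest located minimum at ωB97M-V/def2-TZVP//B3LYP-D3(BJ)/def2-SVP in the gas phase that comes to 30.4 kcal/mol. What of the standard state? Moving to the other one, the harmonic treatment brings a barrier in free energy (harmonic, 1 M) above the reactant at its lowest located minimum at ωB97M-V/def2-TZVP//B3LYP-D3(BJ)/def2-SVP in the gas phase that comes to 30.5 kcal/mol. With the low modes after Grimme on that standard state, the saddle point has a barrier in free energy (low modes after Grimme, 1 M) above the reactant at its lowest located minimum at ωB97M-V/def2-TZVP//B3LYP-D3(BJ)/def2-SVP in the gas phase that comes to 30.4 kcal/mol.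

One choice remains: the zero itself. Which starting point does a quoted barrier mean? A second count places the saddle point at a barrier in electronic energy above the minimum at the reactant end of the path at ωB97M-V/def2-TZVP//B3LYP-D3(BJ)/def2-SVP in the gas phase that comes to 31.1 kcal/mol.

Where does the step lead when the former H4 stands on O8? The step shows an 11.4 kcal/mol reaction energy in electronic energy between the minima at the two ends of the path at ωB97M-V/def2-TZVP//B3LYP-D3(BJ)/def2-SVP in the gas phase. The path has a 13.1 kcal/mol reaction energy in electronic energy between the minima at the two ends of the path at B3LYP-D3(BJ)/def2-SVP in the gas phase.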